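Question: which bonds change in `C[c:6]1nc[cH:4][n:1][n:9]1.CS[C:8]#[C:5]C>>CS[c:8]1[c:6](C)nc[cH:4][c:5]1C.[N:1]#[N:9]`, how high is the barrier of this step, and what margin belongs on a further step of its class?

C6-C8 and C4-C5 have to be made, and C6-N9 and N1-C4 have to be broken. The step drawn here, read from left to right, is a Diels-Alder reaction of a triazine or pyridazine with an alkyne in which dinitrogen leaves in the same kinetic step. From the saddle point the path followed at this level leads down to the aromatic ring and dinitrogen and passes the bicyclic adduct's geometry without stopping at a minimum.

The triazine is a six-membered ring that runs from C6 through a ring nitrogen, a ring carbon with its hydrogen, C4, N1 and N9, and back to C6. C6 bears a methyl group and C4 bears a hydrogen. N1 and N9 are neighbours in the ring, with N1 bonded to C4 and N9 bonded to C6. The alkyne has a triple bond between C8 and C5; C8 bears a methylthio group and C5 bears a methyl group. The new ring is a pyridine with one nitrogen, in which C6 bears its methyl group beside C8 with the methylthio group, and C4 bears its hydrogen beside C5 with its methyl group. N1 and N9 make up the dinitrogen, joined by a triple bond.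

In this class two molecules meet at the saddle point; its barriers here are measured from the separated molecules, at B3LYP-D3(BJ)/def2-SVP, gas phase, on that level's own geometries and harmonic frequencies. At absolute zero the vibrations still hold energy, the zero-point energy; its change up to the saddle point corrects the electronic barrier. This step's barrier goes from 20.2 kcal/mol in electronic energy to 21.3 kcal/mol with zero-point energy: by +1.1 kcal/mol. Four in five of 40 counted steps of the class show a correction from +0.4 kcal/mol to +1.1 kcal/mol, median +0.7 kcal/mol; this step's correction lies at the upper end of that range. Adding 0.7 kcal/mol to the electronic barrier of each of these steps gave the one with zero-point energy to within 0.4 kcal/mol in at least four cases in five: the margin to keep. Checked on this step itself: 20.9 kcal/mol from the rule, 21.3 kcal/mol from the calculation, a distance of 0.4 kcal/mol, inside the margin.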